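Which atoms make up the ring in which the bonds change? The reaction as drawn names them: `CC/[C:8](C)=[S+:3]/[O-:9].CC(=O)[C:2]#[CH:4]>>CC[C@@:8]1(C)[S:3][O:9][CH:4]=[C:2]1C(C)=O`. At the saddle point the reacting atoms C8, S3, O9, C4 and C2 form a ring of five atoms. The step drawn here, read from left to right, is a 1,3-dipolar cycloaddition of a sulfine (a thiocarbonyl oxide) to an alkyne.

What can be read off the structures? C8 carries a methyl and an ethyl group and is doubly bonded to S3, which bears a formal positive charge and holds O9 with its formal negative charge. The other molecule has the triple bond C2-C4, with an acetyl group on C2 and a hydrogen on C4. Two bonds form, C8-C2 and O9-C4. C8-S3 drops to a single bond, C2-C4 is a double bond in the product, and the formal charges are gone.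

The saddle point and the minima on both sides were optimised at B3LYP-D3(BJ)/def2-SVP, and each other level named below is a single point on those geometries. A sceptic has three things to ask. How high is the barrier where the geometry was found? What does each single point give for the same saddle point? By how much does each differ from the geometry's own level?

Barriers are counted from the separated molecules; unless something else is named they are given in electronic energy, in the gas phase, at B3LYP-D3(BJ)/def2-SVP. Where the geometry was found, the calculation gives a barrier of 4.7 kcal/mol in electronic energy above the separated molecules at B3LYP-D3(BJ)/def2-SVP in the gas phase. Does that number stand alone? The basis set changes in the next single point, which comes to a barrier of 14.8 kcal/mol in electronic energy above the separated molecules at B3LYP-D3(BJ)/def2-TZVP//B3LYP-D3(BJ)/def2-SVP in the gas phase. With another functional on the basis set of the geometry, the answer is a barrier of 3.8 kcal/mol in electronic energy above the separated molecules at PBE0-D3(BJ)/def2-SVP//B3LYP-D3(BJ)/def2-SVP in the gas phase. Two single points then share one functional and differ in basis set: the first brings a barrier of 8.3 kcal/mol in electronic energy above the separated molecules at M06-2X/6-31G(d)//B3LYP-D3(BJ)/def2-SVP in the gas phase, and beside it stands a barrier of 11.1 kcal/mol in electronic energy above the separated molecules at M06-2X/6-311+G(d,p)//B3LYP-D3(BJ)/def2-SVP in the gas phase. The remaining single point brings a barrier of 14.0 kcal/mol in electronic energy above the separated molecules at ωB97X-D/6-311+G(d,p)//B3LYP-D3(BJ)/def2-SVP in the gas phase.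

What reaction energy belongs to each of these? The geometry's own level has a -69.3 kcal/mol reaction energy in electronic energy between the separate, relaxed molecules of the two sides at B3LYP-D3(BJ)/def2-SVP in the gas phase. The change of basis set brings a -49.5 kcal/mol reaction energy in electronic energy between the separate, relaxed molecules of the two sides at B3LYP-D3(BJ)/def2-TZVP//B3LYP-D3(BJ)/def2-SVP in the gas phase. The other functional on the basis set of the geometry brings a -76.3 kcal/mol reaction energy in electronic energy between the separate, relaxed molecules of the two sides at PBE0-D3(BJ)/def2-SVP//B3LYP-D3(BJ)/def2-SVP in the gas phase. The pair that shares one functional has a -72.7 kcal/mol reaction energy in electronic energy between the separate, relaxed molecules of the two sides at M06-2X/6-31G(d)//B3LYP-D3(BJ)/def2-SVP in the gas phase, and beside it a -65.9 kcal/mol reaction energy in electronic energy between the separate, relaxed molecules of the two sides at M06-2X/6-311+G(d,p)//B3LYP-D3(BJ)/def2-SVP in the gas phase. The remaining single point has a -63.5 kcal/mol reaction energy in electronic energy between the separate, relaxed molecules of the two sides at ωB97X-D/6-311+G(d,p)//B3LYP-D3(BJ)/def2-SVP in the gas phase.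

How large is the gap for each barrier? Take the single points in the same order. Beginning with the change of basis set, set against B3LYP-D3(BJ)/def2-SVP, B3LYP-D3(BJ)/def2-TZVP//B3LYP-D3(BJ)/def2-SVP raises the barrier, counted from the separated molecules, by 10.1 kcal/mol, both in electronic energy in the gas phase. Turning to the other functional on the basis set of the geometry, set against B3LYP-D3(BJ)/def2-SVP, PBE0-D3(BJ)/def2-SVP//B3LYP-D3(BJ)/def2-SVP moves the barrier, counted from the separated molecules, by 0.9 kcal/mol, which counts as about the same, both in electronic energy in the gas phase. For the pair that shares one functional, set against B3LYP-D3(BJ)/def2-SVP, M06-2X/6-31G(d)//B3LYP-D3(BJ)/def2-SVP raises the barrier, counted from the separated molecules, by 3.6 kcal/mol, both in electronic energy in the gas phase. Beside that, set against B3LYP-D3(BJ)/def2-SVP, M06-2X/6-311+G(d,p)//B3LYP-D3(BJ)/def2-SVP raises the barrier, counted from the separated molecules, by 6.4 kcal/mol, both in electronic energy in the gas phase. And for the remaining single point, set against B3LYP-D3(BJ)/def2-SVP, ωB97X-D/6-311+G(d,p)//B3LYP-D3(BJ)/def2-SVP raises the barrier, counted from the separated molecules, by 9.3 kcal/mol, both in electronic energy in the gas phase. Outside that comparison, for steps of this kind the more reliable ωB97M-V/def2-TZVP puts the reaction energy about 7 kcal/mol higher than ωB97X-D/6-311+G(d,p) does, which would make it about -56 kcal/mol for this step. ωB97M-V/def2-TZVP also gives this step a barrier of 17.6 kcal/mol.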